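Exam question: how high is the barrier of the step `O=[C:3]1[CH2:9][C@@:8](c2ccccc2)(c2ccc(Br)cc2)[O:2]1>>O=[C:3]=[O:2].Brc1ccc([C:8](c2ccccc2)=[CH2:9])cc1`, and which number does the word barrier stand for? C8 carries a phenyl ring and a para-bromophenyl ring and is bonded to the ring oxygen O2 and to the methylene carbon C9. C3 is the carbonyl carbon, bonded to O2 and C9. The lactone ring as drawn has four members. The bonds C8-O2 and C9-C3 break, while C9-C8 and O2-C3 each rise to a double bond. The step drawn here, read from left to right, is a loss of carbon dioxide from a beta-lactone ([2+2] cycloreversion to an alkene).

From these structures, the forecaster reasoned that the C8-O2 bond would stretch ahead of the C9-C3 bond. It thought that positive charge building on C8 would spread over both aryl rings, while the negative charge would sit on the oxygen and carboxylate-like fragment. The bromine was thought to do little harm. The forecaster concluded that the two aryl groups would bring the barrier down by making this carbon-oxygen-first path accessible. For the reaction energy, the forecaster argued that carbon dioxide and an alkene conjugated with both rings would be very stable products. Loss of the four-membered ring should also favour the products. It expected the trade of single bonds for added double-bond character to be favourable, and it judged that the step would run clearly downhill in electronic energy.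

What follows is electronic energy at ωB97M-V/def2-TZVP on geometries from B3LYP-D3(BJ)/def2-SVP in the gas phase wherever nothing else is named, with each barrier counted from the reactant at its lowest located minimum. The calculation places the saddle point at a 34.8 kcal/mol barrier in electronic energy above the reactant at its lowest located minimum at ωB97M-V/def2-TZVP//B3LYP-D3(BJ)/def2-SVP in the gas phase. The blind forecast of 31.0 kcal/mol for the barrier in electronic energy above the reactant at its lowest located minimum at ωB97M-V/def2-TZVP//B3LYP-D3(BJ)/def2-SVP in the gas phase came out 3.8 kcal/mol too low.

Other kinds of energy describe the same saddle point. Zero-point energy comes next, with a 32.9 kcal/mol barrier in electronic energy with zero-point energy above the reactant at its lowest located minimum at ωB97M-V/def2-TZVP//B3LYP-D3(BJ)/def2-SVP in the gas phase. Enthalpy then brings a 33.1 kcal/mol barrier in enthalpy above the reactant at its lowest located minimum at ωB97M-V/def2-TZVP//B3LYP-D3(BJ)/def2-SVP in the gas phase. The free energy stands at a 33.0 kcal/mol barrier in free energy (harmonic, 1 atm) above the reactant at its lowest located minimum at ωB97M-V/def2-TZVP//B3LYP-D3(BJ)/def2-SVP in the gas phase. The treatment of low modes after Grimme gives each vibration an entropy between that of a harmonic oscillator and that of a free rotor, closer to the rotor the softer the vibration, while zero-point energy and enthalpy stay harmonic. That treatment yields a 32.8 kcal/mol barrier in free energy (low modes after Grimme, 1 atm) above the reactant at its lowest located minimum at ωB97M-V/def2-TZVP//B3LYP-D3(BJ)/def2-SVP in the gas phase. For the other standard state, the calculation has a 33.0 kcal/mol barrier in free energy (harmonic, 1 M) above the reactant at its lowest located minimum at ωB97M-V/def2-TZVP//B3LYP-D3(BJ)/def2-SVP in the gas phase and a 32.8 kcal/mol barrier in free energy (low modes after Grimme, 1 M) above the reactant at its lowest located minimum at ωB97M-V/def2-TZVP//B3LYP-D3(BJ)/def2-SVP in the gas phase.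

Beyond the saddle point lie the products. The path ends with a -14.0 kcal/mol reaction energy in electronic energy between the minima at the two ends of the path at ωB97M-V/def2-TZVP//B3LYP-D3(BJ)/def2-SVP in the gas phase. The calculation also has a -17.4 kcal/mol reaction energy in electronic energy between the minima at the two ends of the path at B3LYP-D3(BJ)/def2-SVP in the gas phase. Separation brings a -10.7 kcal/mol reaction energy in electronic energy between the separate, relaxed molecules of the two sides at ωB97M-V/def2-TZVP//B3LYP-D3(BJ)/def2-SVP in the gas phase. The blind forecast of -18.0 kcal/mol for the reaction energy in electronic energy between the separate, relaxed molecules of the two sides at ωB97M-V/def2-TZVP//B3LYP-D3(BJ)/def2-SVP in the gas phase came out 7.3 kcal/mol too low.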